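What does the following step do at its reacting atoms, bond by bond? The reactant `C[C:2](=[CH2:6])[CH-:9][N+:3](CC#N)=[CH2:8]` carries a methyl group on C2 and a cyanomethyl group on N3, and the product is `C[C:2]1=[CH:9][N:3](CC#N)[CH2:8][CH2:6]1`. The step drawn here, read from left to right, is a 1,5-electrocyclisation of a C-vinyl azomethine ylide. In the reactant, C9 bears one hydrogen and the formal negative charge and stands between C2 and N3, and N3 bears the formal positive charge. C6 and C8 are methylene ends: C6 is double-bonded to C2, and C8 is double-bonded to N3. The new bond is C8-C6, which joins these two methylene ends. N3-C8 drops to a single bond, C2-C6 drops to a single bond, and C9-C2 rises to a double bond. The drawing shows no pair of atoms losing its bond outright. The product is a neutral five-membered ring of four carbons and one nitrogen, with one carbon-carbon double bond. Each reaction energy is taken between the reactant and the product, each at its lowest located minimum; one set of geometries, optimised at B3LYP-D3(BJ)/def2-SVP, serves both levels; electronic energies in the gas phase are used throughout. At M06-2X/def2-TZVP this step's reaction energy is -47.5 kcal/mol; at ωB97M-V/def2-TZVP it is -50.6 kcal/mol: a shift of -3.1 kcal/mol. For this class (124 counted steps), the shift has its median at -3.5 kcal/mol; -4.4 kcal/mol to -2.1 kcal/mol holds eight of ten; this step, one of those counted, lies inside that span. As to a further step of the class, take 3.5 kcal/mol off its reaction energy at M06-2X/def2-TZVP to estimate the one at ωB97M-V/def2-TZVP; 1.4 kcal/mol is the margin, that span's farthest reach from its median; the margin is on the shift between the two levels alone, not on how accurate either level is. Applied to this step, the rule turns -47.5 kcal/mol into -51.0 kcal/mol (less 3.5 kcal/mol); the value computed at ωB97M-V/def2-TZVP is -50.6 kcal/mol, 0.4 kcal/mol away, inside the margin.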